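Two bonds have to form in `[CH:5]#[N+:1][NH-:2].c1ccc(C[C:9]#[CH:3])nc1>>c1ccc(C[c:9]2[nH:2][n:1][cH:5][cH:3]2)nc1`: C5-C3 and N2-C9, and as drawn none breaks. As drawn, from left to right, this step is a 1,3-dipolar cycloaddition of a nitrile imine to an alkyne.

Reading the left side: in the first molecule, C5 carries one hydrogen and is triple-bonded to N1. N1 has the formal plus charge, and N2 next to it has the formal minus charge and a hydrogen. In the second molecule, C3 is the terminal carbon, triple-bonded to C9, and C9 carries the methylene group that leads to the pyridine ring. So the ends pair up as C5 with C3 and N2 with C9. In the product the ring runs C9, N2, N1, C5, C3 and back to C9, five atoms in all, with the hydrogen still on N2 and the methylene group still on C9. The pyridine ring is drawn unchanged on both sides.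

At the saddle point the reacting atoms form a ring of five atoms. That saddle point and the minima on both sides were optimised at B3LYP-D3(BJ)/def2-SVP. PBE0-D3(BJ)/def2-TZVP and ωB97X-D/6-311+G(d,p) are single points on those geometries. Open for me: how far does the barrier shift from the geometry's own level to each of the other two? How high is it at each level? And what reaction energy goes with each?

Convention for these notes: the level is B3LYP-D3(BJ)/def2-SVP in the gas phase, the energies are given in electronic energy and a barrier is counted from the separated molecules, unless something else is named.

Shifts go down in my notes ahead of the barriers. For the first of the two single-point levels, from B3LYP-D3(BJ)/def2-SVP to PBE0-D3(BJ)/def2-TZVP//B3LYP-D3(BJ)/def2-SVP the barrier, counted from the separated molecules, rises by 2.7 kcal/mol; both barriers are in electronic energy in the gas phase. For the second, from B3LYP-D3(BJ)/def2-SVP to ωB97X-D/6-311+G(d,p)//B3LYP-D3(BJ)/def2-SVP the barrier, counted from the separated molecules, rises by 5.4 kcal/mol; both barriers are in electronic energy in the gas phase.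

Now the barriers themselves for this saddle point: with the saddle point and the minima on both sides kept as optimised at B3LYP-D3(BJ)/def2-SVP, the barrier in electronic energy above the separated molecules in the gas phase comes to 3.7 kcal/mol at B3LYP-D3(BJ)/def2-SVP, 6.4 kcal/mol at PBE0-D3(BJ)/def2-TZVP and 9.1 kcal/mol at ωB97X-D/6-311+G(d,p).

Last question: the energy of the whole step, from the two reactants to the product. For this, the calculation has a reaction energy of -113.4 kcal/mol at B3LYP-D3(BJ)/def2-SVP in the gas phase, in electronic energy, between the separate, relaxed molecules of the two sides. Next in my notes stands a reaction energy of -116.8 kcal/mol at PBE0-D3(BJ)/def2-TZVP//B3LYP-D3(BJ)/def2-SVP in the gas phase, in electronic energy, between the separate, relaxed molecules of the two sides. The final entry is a reaction energy of -114.6 kcal/mol at ωB97X-D/6-311+G(d,p)//B3LYP-D3(BJ)/def2-SVP in the gas phase, in electronic energy, between the separate, relaxed molecules of the two sides.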